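At the reactant end of the path stands `C[C-:6]1[NH:5][C@:8]1(N)[C:1](N)=[NH2+]`, with every bond still as drawn. Its core is a three-membered ring made of N5, C6 and C8. C6 carries a methyl group and a formal negative charge. N5 bears one hydrogen. C8 holds an amino group and is joined, outside the ring, to C1, the carbon of a cationic amidinium unit with one amino group and one doubly bonded, positively charged nitrogen. The molecule as a whole is neutral, with its two formal charges on opposite sides of C8.

The product is `[H]/[N:5]=[C:6](\C)[C:8](N)=[C:1](N)N`, an open chain with no formal charges. Comparing the two drawings gives the list of changes. C8-N5 breaks, and with that the ring is gone. C6-N5 rises to a double bond, so that N5 ends as an imine nitrogen. C8-C1 rises to a double bond as well, which leaves C1 with two plain amino groups. One bond is cut, no bond between new partners is made, and the remaining changes are shifts of bond order along the chain from N5 through C6, C8 and C1 to the amidinium nitrogen that loses its double bond. At the saddle point three of the four labelled atoms form a ring, and C8-C1 lies outside it.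

Three questions are open. Where on the path does the transition state lie? Do the changes come in one sweep or in separate phases? How high is the barrier, and how far has the ring bond stretched at the top?

Two conventions are needed to follow the path. For the bond analysis, the charges are IAO charges and the bond orders are of Wiberg's kind, in the IAO basis. For the energies, what follows is electronic energy at B3LYP-D3(BJ)/def2-SVP in the gas phase wherever nothing else is named, with each barrier counted from the minimum at the reactant end of the path.

The bond to watch is the one that is cut, since its length and bond order show how open the ring is at each place. At the top of the profile the ring can be inspected directly: at 43% of the stretch of the path in which the bonds change the electronic energy at B3LYP-D3(BJ)/def2-SVP in the gas phase is 5.0 kcal/mol above the minimum at the reactant end of the path, with C8-N5 at 1.75 Å (bond order 0.55). As for the location of the saddle point, the transition state lies at 43% of the stretch of the path in which the bonds change, and judged by how far the bond changes have come, the transition state is early. The progress of the ring bond itself has its own marker: C8-N5 reaches half of its change at 53% of the stretch of the path in which the bonds change. On the question of phases, along the path the bonds change in one stage.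

The height of the climb comes out as a barrier in electronic energy above the minimum at the reactant end of the path at B3LYP-D3(BJ)/def2-SVP in the gas phase that comes to 5.0 kcal/mol. A single-point energy on the same geometries yields a barrier in electronic energy above the minimum at the reactant end of the path at ωB97M-V/def2-TZVP//B3LYP-D3(BJ)/def2-SVP in the gas phase that comes to 5.9 kcal/mol.

What remains is the far side of the saddle point, where N5 and C8 move apart and the chain takes up the bonding pattern of the product. The place to look is close to the end of the stretch, again at the distance between the two former ring partners and at what is left of their bond order: at 98% of the stretch of the path in which the bonds change the electronic energy at B3LYP-D3(BJ)/def2-SVP in the gas phase is 15.9 kcal/mol below the minimum at the reactant end of the path, with C8-N5 at 2.04 Å (bond order 0.10).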